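Start with what sits where. The diene `[CH2:2]=[CH:6][C:1](=[CH2:3])Br` carries its bromine on C1, an inner carbon; the two ends that react, C2 and C3, are plain methylene carbons. Its partner `CC(=O)/[CH:5]=[CH:4]/Cl` has a chlorine on C4 and an acetyl group on C5. Two new bonds close the ring: C2-C4 forms and C3-C5 forms. In the product `CC(=O)[C@@H:5]1[CH2:3][C:1](Br)=[CH:6][CH2:2][C@H:4]1Cl` the acetyl carbon C5 is joined to C3, and the chlorine-bearing C4 to C2.

The forecaster reasoned that the acetyl group and the chlorine make the enone the accepting partner and the diene the giving one. It thought the bromine would neither help nor hurt the diene. The substituents were expected to bring the barrier below that of the unsubstituted parent, and the forecaster judged that this orientation and the exo approach would push it back up somewhat. For the reaction energy, the forecaster argued that trading two pi bonds for two sigma bonds should release a lot of energy, with some of it expected to be given back through the lost conjugation of the enone and the neighbouring chloro and acetyl groups.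

Now the convention: barriers are counted from the separated molecules; unless something else is named they are given in electronic energy, in the gas phase, at ωB97M-V/def2-TZVP//B3LYP-D3(BJ)/def2-SVP. For the exo saddle point, a ring of six reacting atoms, the calculation finds a barrier in electronic energy above the separated molecules at ωB97M-V/def2-TZVP//B3LYP-D3(BJ)/def2-SVP in the gas phase that comes to 17.9 kcal/mol. The blind forecast of 20.0 kcal/mol for the barrier in electronic energy above the separated molecules at ωB97M-V/def2-TZVP//B3LYP-D3(BJ)/def2-SVP in the gas phase came out 2.1 kcal/mol too high. On the energy released, the blind forecast of -37.0 kcal/mol for the reaction energy in electronic energy between the separate, relaxed molecules of the two sides at ωB97M-V/def2-TZVP//B3LYP-D3(BJ)/def2-SVP in the gas phase came out 12.4 kcal/mol too high.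

That one saddle point can be quoted in other kinds of energy. As a first correction, going from electronic energy to electronic energy with zero-point energy at B3LYP-D3(BJ)/def2-SVP in the gas phase raises the barrier, counted from the separated molecules, by 1.7 kcal/mol. The enthalpy of activation is the heat content of the transition state minus that of the starting molecules, thermal energy included. Here going from electronic energy to enthalpy at B3LYP-D3(BJ)/def2-SVP in the gas phase moves the barrier, counted from the separated molecules, by 1.0 kcal/mol, which counts as about the same. With free energy the number changes again: going from electronic energy to free energy (harmonic, 1 atm) at B3LYP-D3(BJ)/def2-SVP in the gas phase raises the barrier, counted from the separated molecules, by 15.0 kcal/mol. Treating the low modes after Grimme and moving to the other standard state, one arrives at a barrier in free energy (low modes after Grimme, 1 M) above the separated molecules at ωB97M-V/def2-TZVP//B3LYP-D3(BJ)/def2-SVP in the gas phase that comes to 31.8 kcal/mol.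

Finally, the same geometries at other levels: the barrier in electronic energy above the separated molecules in the gas phase, always with the saddle point and the minima on both sides as optimised at B3LYP-D3(BJ)/def2-SVP, comes to 11.4 kcal/mol at B3LYP-D3(BJ)/def2-SVP, 10.5 kcal/mol at B3LYP-D3(BJ)/6-31G(d), 17.3 kcal/mol at M06-2X/def2-TZVP, 12.5 kcal/mol at PBE0-D3(BJ)/def2-TZVP and 17.9 kcal/mol at ωB97M-V/def2-TZVP.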